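Structures first. The diene is `Br[C:5]([CH:6]=[CH2:2])=[CH2:8]`: bromine sits on C5, an internal carbon, and C5 is bonded to the methylene end C8 and to C6, which carries the other methylene end C2. The partner is the aldehyde `CCOC[CH:1]=[O:7]`: C1 is the carbonyl carbon, double-bonded to O7, and it carries the ethoxymethyl chain. C2 and C8 carry only hydrogens.

The fork is which diene end bonds to which carbonyl atom. The two new bonds are either C8-C1 and C2-O7, as in `Br[C:5]([CH:6]=[CH2:2])=[CH2:8].CCOC[CH:1]=[O:7]>>CCOC[C@@H:1]1[CH2:8][C:5](Br)=[CH:6][CH2:2][O:7]1`, or C2-C1 and C8-O7, as in `Br[C:5]([CH:6]=[CH2:2])=[CH2:8].CCOC[CH:1]=[O:7]>>CCOC[C@@H:1]1[CH2:2][CH:6]=[C:5](Br)[CH2:8][O:7]1`. In both cases C5-C6 rises to a double bond, while C1-O7, C8-C5 and C6-C2 each drop to a single bond. The paths that make C8-C1 go by the name meta, and those that make C2-C1 go by the name para. Each comes in an endo and an exo form, which makes four paths. In each transition state the reacting atoms form a ring of six atoms.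

From the structures alone, the forecaster reasoned that C1 would be the electrophilic end of the carbonyl and O7 the nucleophilic end. The forecaster thought that bromine on C5 would make C8 the more nucleophilic diene end. A meta path would then pair C8 with C1, and it would leave O7 to close onto C2. A para path would push O7 onto C8 beside the bromine-bearing carbon, which the forecaster judged a mismatch. The forecaster expected that both meta paths would have barriers below both para paths. It reasoned that the ethoxymethyl chain would bring no conjugation to an endo arrangement. The forecaster expected that exo would lie slightly below endo within each pair, with the endo para path highest of all and the exo meta path lowest.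

Unless something else is named, barriers are counted from the separated molecules and given in electronic energy, in the gas phase, at ωB97M-V/def2-TZVP//B3LYP-D3(BJ)/def2-SVP. The blind forecast that the barriers would rise in the order the exo meta path, the endo meta path, the exo para path and the endo para path does not hold: in rising order of the barrier in electronic energy above the separated molecules at ωB97M-V/def2-TZVP//B3LYP-D3(BJ)/def2-SVP in the gas phase: the endo meta path, 21.1 kcal/mol; the exo meta path, 23.9 kcal/mol, and the endo para path, 24.5 kcal/mol, about the same; the exo para path, 28.0 kcal/mol.

Within the meta pair, the endo meta path is favoured over the exo meta path, of the paths computed. By the calculation's numbers, the barrier in electronic energy above the separated molecules at ωB97M-V/def2-TZVP//B3LYP-D3(BJ)/def2-SVP in the gas phase of the endo meta path lies 2.8 kcal/mol below that of the exo meta path. Set against the endo para path, the barrier in electronic energy above the separated molecules at ωB97M-V/def2-TZVP//B3LYP-D3(BJ)/def2-SVP in the gas phase of the endo meta path lies 3.4 kcal/mol below that of the endo para path. Set against the exo para path, the barrier in electronic energy above the separated molecules at ωB97M-V/def2-TZVP//B3LYP-D3(BJ)/def2-SVP in the gas phase of the endo meta path lies 6.9 kcal/mol below that of the exo para path. The series spans a range of 6.9 kcal/mol between the lowest and the highest value of the barrier in electronic energy above the separated molecules at ωB97M-V/def2-TZVP//B3LYP-D3(BJ)/def2-SVP in the gas phase in the series.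

Now the transition states themselves. The bond orders are of Wiberg's kind, in the IAO basis and the charges are IAO charges, at B3LYP-D3(BJ)/def2-SVP. The transition state is central in all four paths. Start with the new bonds of endo meta: C8-C1 stands at 47% of its change in bond order at the transition state of the endo meta path, and C2-O7 stands at 35% of its change in bond order. The exo meta path makes the same two bonds: C8-C1 stands at 47% of its change in bond order at the transition state of the exo meta path, and C2-O7 stands at 34% of its change in bond order. The para paths make the other pair, beginning with endo para: C2-C1 stands at 46% of its change in bond order at the transition state of the endo para path, and C8-O7 stands at 38% of its change in bond order. For exo para, C2-C1 stands at 46% of its change in bond order at the transition state of the exo para path, and C8-O7 stands at 37% of its change in bond order.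

Charges next, for the two endo paths. The endo meta transition state carries -0.29 e on C8 at the transition state of the endo meta path, -0.13 e on C2 and 0.17 e on C1. Its oxygen has -0.45 e on O7. The endo para transition state carries -0.28 e on C2 at the transition state of the endo para path, -0.14 e on C8 and 0.17 e on C1. Its oxygen has -0.44 e on O7.

Now the product side. In rising order of the reaction energy in electronic energy between the separate, relaxed molecules of the two sides at ωB97M-V/def2-TZVP//B3LYP-D3(BJ)/def2-SVP in the gas phase: the endo meta path, -29.9 kcal/mol, and the exo meta path, -29.9 kcal/mol, and the endo para path, -29.3 kcal/mol, and the exo para path, -29.3 kcal/mol, about the same.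

A second set of barriers, for comparison, starts with a barrier of 14.7 kcal/mol in electronic energy above the separated molecules at B3LYP-D3(BJ)/def2-SVP in the gas phase on the endo meta path. Next comes a barrier of 17.9 kcal/mol in electronic energy above the separated molecules at B3LYP-D3(BJ)/def2-SVP in the gas phase on the exo meta path. Then comes a barrier of 17.9 kcal/mol in electronic energy above the separated molecules at B3LYP-D3(BJ)/def2-SVP in the gas phase on the endo para path. The set closes with a barrier of 21.7 kcal/mol in electronic energy above the separated molecules at B3LYP-D3(BJ)/def2-SVP in the gas phase on the exo para path.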